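Two paths leave from one pair of starting structures, the dipole `C[N+:7](=[CH2:6])[CH2-:4]` and the alkene `CCC[C:2](C)=[CH2:9]`, and a sceptic begins by asking what actually separates them. What is bonded to what? In the dipole, N7 carries a methyl group and stands between two methylene carbons, C4 and C6. In the alkene, C2 carries a methyl group and a propyl chain, and C9 is a methylene end.

The endo path is drawn `C[N+:7](=[CH2:6])[CH2-:4].CCC[C:2](C)=[CH2:9]>>CCC[C@@:2]1(C)[CH2:4][N:7](C)[CH2:6][CH2:9]1`, and the exo path is drawn `C[N+:7](=[CH2:6])[CH2-:4].CCC[C:2](C)=[CH2:9]>>CCC[C@:2]1(C)[CH2:4][N:7](C)[CH2:6][CH2:9]1`. Both equations name these bonds: C6-C9 forms and C4-C2 forms. C9-C2 drops to a single bond, and so does C6-N7. A five-membered ring closes, and C2 ends up with four different neighbours. The endo path leads to `CCC[C@:2]1(C)[CH2:9][CH2:6][N:7](C)[CH2:4]1`, the exo path to `CCC[C@@:2]1(C)[CH2:9][CH2:6][N:7](C)[CH2:4]1`, and the two strings differ in the drawn configuration at C2. These are mirror images, and the drawn hand is arbitrary, since each path gives both. The fork is therefore one of transition-state shape, and the list of bonds cannot settle anything about it.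

Three things have to be known. How far has each new bond come at each transition state? How high is each barrier? Can the two heights be told apart at all?

Both transition states hold the reacting atoms in a ring of five atoms, with the shape named endo on one path and exo on the other. Any talk of progress needs a definition, and here bond orders are Wiberg bond orders in the IAO basis, at B3LYP-D3(BJ)/def2-SVP. Take the endo path. Does one of the two new bonds run in front of the other? C6-C9 and C4-C2 are about equally far along at the endo transition state. Turn to the exo path, and at the exo transition state, C6-C9 and C4-C2 are about equally far along.

Heights come next, and they need a convention: energies are given in electronic energy at ωB97M-V/def2-TZVP//B3LYP-D3(BJ)/def2-SVP in the gas phase and a barrier is counted from the separated molecules, unless something else is named. How high, then, are the two saddle points? The barrier in electronic energy above the separated molecules at ωB97M-V/def2-TZVP//B3LYP-D3(BJ)/def2-SVP in the gas phase on the endo path, 2.4 kcal/mol, and that on the exo path, 2.3 kcal/mol, are about the same. Is the gap large enough to carry a name? The barrier in electronic energy above the separated molecules at ωB97M-V/def2-TZVP//B3LYP-D3(BJ)/def2-SVP in the gas phase of the exo path and that of the endo path lie 0.1 kcal/mol apart, which counts as about the same. As for a verdict, the exo path and the endo path lie too close to name a winner.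

A careful reader still wants to compare the two structures directly. Has one path travelled further than the other by the time it reaches its saddle point? The two paths are about the same in the mean share of their change in bond order that the two forming bonds have made, the share of its change in bond order that C6-C9 has made, the share of its change in bond order that C4-C2 has made and the synchronicity, all at the transition state. And where on the path does the saddle point stand? The transition state is early in both paths.

What about the far end of each path, the products? The reaction energy in electronic energy between the separate, relaxed molecules of the two sides at ωB97M-V/def2-TZVP//B3LYP-D3(BJ)/def2-SVP in the gas phase on the endo path, -72.0 kcal/mol, and that on the exo path, -72.0 kcal/mol, are about the same.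

One check remains, on the method that produced the geometries. What do the two heights look like when that method supplies the energies as well? There, the barrier in electronic energy above the separated molecules at B3LYP-D3(BJ)/def2-SVP in the gas phase on the endo path, -0.8 kcal/mol, and that on the exo path, -0.8 kcal/mol, are about the same.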